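I start with the bonds in `CC/[N:9]=[C:6](\C)[CH-:5][N+:4]#[C:1]c1cc(F)cc(F)c1>>CC[n:9]1[c:6](C)[cH:5][n:4][c:1]1-c1cc(F)cc(F)c1`. C1-N9 has to form. That is the one new bond, and no bond has to break. I read the rest of the drawing atom by atom. C1 carries the difluorophenyl ring and is drawn triple to N4, which bears the formal positive charge. N4 is joined to C5, a carbon with one hydrogen and the formal negative charge. C5 is joined by a single bond to C6, which carries a methyl group. C6 is drawn double to N9, and N9 carries the ethyl group. On the right, `CCn1c(C)cnc1-c1cc(F)cc(F)c1` has a five-membered ring.

As drawn, from left to right, this step is a ring closure of a C-imidoyl nitrile ylide to an imidazole.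

The two ends of the chain have to meet, and I write down what is open. How long is C1-N9 at the saddle point? How far has that bond come there? What has happened by then to the drawn triple, double and single bonds? Does charge shift on the two joining atoms? How high is the climb, and where does the step end?

I fix my terms now. Charges are IAO charges and bond orders are Wiberg bond orders in the IAO basis, at B3LYP-D3(BJ)/def2-SVP.

I go to the saddle point. There I find C1-N9 measuring 2.77 Å at the transition state. I set beside that C1-N9 measuring 1.39 Å at the product end of the path. Now the bond order: the saddle point has a bond order of 0.12 for C1-N9 at the transition state. C1-N9 has covered 4% of the way to its product bond order.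

Next, the bonds along the chain. The optimised structure has a bond order of 2.20 for C1-N4, a bond order of 1.71 for C6-N9 and a bond order of 1.16 for C5-C6.

On to the joining atoms. C1 carries 0.05 e on C1 at the reactant end of the path, then 0.17 e on C1 at the transition state. N9 carries -0.34 e on N9 at the reactant end of the path, then -0.36 e on N9 at the transition state.

Where on the path am I? The saddle point is early.

Now I need energies. What follows is electronic energy at ωB97M-V/def2-TZVP on geometries from B3LYP-D3(BJ)/def2-SVP in the gas phase, with each barrier counted from the minimum at the reactant end of the path, wherever nothing else is named. The climb comes out as a barrier of 2.8 kcal/mol at ωB97M-V/def2-TZVP//B3LYP-D3(BJ)/def2-SVP in the gas phase, in electronic energy, above the minimum at the reactant end of the path. And the end of the step? The calculation places it at a reaction energy of -67.3 kcal/mol at ωB97M-V/def2-TZVP//B3LYP-D3(BJ)/def2-SVP in the gas phase, in electronic energy, between the minima at the two ends of the path.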